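`CC(C)[C@@H:3]1[CH:4]=[CH:5][C:2]1=O`

Bonds to make and break: C2-C3 is the one to look at in `CC(C)[C@@H:3]1[CH:4]=[CH:5][C:2]1=O>>CC(C)/[CH:3]=[CH:4]\[CH:5]=[C:2]=O`.

As drawn, from left to right, this step is an electrocyclic ring opening of a cyclobutenone to a vinylketene.

The reactant is a four-membered ring of C2, C3, C4 and C5, with a double bond between C4 and C5. C2 is the carbonyl carbon of the ring, bonded to C3 and C5. C3 carries one hydrogen and the isopropyl group, and it is a stereocentre as drawn. The product is an open chain with the isopropyl group on C3, running on through C4 and C5 to the ketene unit of C2 and its oxygen. C2-C3 breaks, and no new pair of atoms is joined. C4-C3 rises to a double bond, C2-C5 rises to a double bond, and C5-C4 drops to a single bond. The stereocentre at C3 is gone. The double bond between C3 and C4 is drawn cis, with the isopropyl group and C5 on the same side.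

A reaction energy is the difference between the reactant and the product, each at its lowest located minimum; only the level of the energy changes: the geometries are those of B3LYP-D3(BJ)/def2-SVP; electronic energies in the gas phase are used throughout.

For this step the calculation gives a reaction energy of -5.1 kcal/mol at B3LYP-D3(BJ)/def2-SVP and of -7.9 kcal/mol at B3LYP-D3(BJ)/def2-TZVP; the shift is -2.8 kcal/mol.

Among the 919 steps counted for this class, the shift has a median of -1.8 kcal/mol, eight of ten from -2.9 kcal/mol to -0.7 kcal/mol; this step, one of those counted, lies inside that span.

Given a further step of the class, its reaction energy at B3LYP-D3(BJ)/def2-SVP less 1.8 kcal/mol stands for the one at B3LYP-D3(BJ)/def2-TZVP; the margin is 1.1 kcal/mol, that span's farthest reach from its median; the margin tells how well the one level can stand in for the other in this class, not how accurate either is.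

This step by the rule: -5.1 kcal/mol less 1.8 kcal/mol comes to -6.9 kcal/mol; the value computed at B3LYP-D3(BJ)/def2-TZVP is -7.9 kcal/mol, 1.0 kcal/mol away, inside the margin.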